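The frontier orbitals of the two molecules in `C1C[C:4](=[CH2:5])[C:2](=[CH2:1])C1.CC[CH:8]=[S:6]>>CC[C@@H:8]1[CH2:5][C:4]2=[C:2](CCC2)[CH2:1][S:6]1` are the place to begin. Partner A is `[CH2:5]=[C:4]1CCC[C:2]1=[CH2:1]`, which bears C1, C2, C4 and C5, and partner B is `CC[CH:8]=[S:6]`, which bears S6 and C8. The step drawn here, read from left to right, is a hetero-Diels-Alder reaction of a diene with a thiocarbonyl compound. As a convention for the energies, what follows is free energy (harmonic, 1 M) at ωB97M-V/def2-TZVP on geometries from B3LYP-D3(BJ)/def2-SVP in the gas phase, with each barrier counted from the separated molecules, wherever nothing else is named. Partner A has the HOMO of partner A at -6.1 eV at B3LYP-D3(BJ)/def2-SVP and the LUMO of partner A at -1.0 eV at B3LYP-D3(BJ)/def2-SVP. Partner B has the HOMO of partner B at -6.0 eV at B3LYP-D3(BJ)/def2-SVP and the LUMO of partner B at -2.1 eV at B3LYP-D3(BJ)/def2-SVP. Which pairing of occupied and empty orbitals lies closer? The gap from the HOMO of partner B to the LUMO of partner A at B3LYP-D3(BJ)/def2-SVP, 5.0 eV, is larger than the gap from the HOMO of partner A to the LUMO of partner B at B3LYP-D3(BJ)/def2-SVP, 4.0 eV.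

Now the drawn structures. Two bonds form, C5-C8 and C1-S6, and they close a six-membered ring that holds S6, C8, C5, C4, C2 and C1. C1 and C5 are methylene ends on a five-membered ring, and C8 carries the ethyl group and a hydrogen. C8-S6, C2-C1 and C5-C4 each drop to a single bond, and C4-C2 rises to a double bond. Does one new bond run ahead of the other, and how far has the step come at the saddle point?

The exo transition state, in which the reacting atoms form a ring of six atoms, has lengths of 2.27 Å for C5-C8 and 2.53 Å for C1-S6 at the transition state. Charges are IAO charges and bond orders are Wiberg bond orders in the IAO basis, at B3LYP-D3(BJ)/def2-SVP. The bond order of C5-C8 at the transition state, 0.34, and that of C1-S6, 0.32, are about the same, and C5-C8 and C1-S6 are about equally far along at the transition state. The double bond of partner B appears as C8-S6 with a bond order of 1.53 at the transition state. The two forming bonds have made 32% of their change in bond order on average, and this is an early transition state. The path has a single stage.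

Which way does charge move? Partner A has given up 0.15 e of charge at the transition state, and partner B has taken up 0.15 e of charge at the transition state. What does it cost to bend each molecule into shape? The electronic distortion energy of partner B at B3LYP-D3(BJ)/def2-SVP in the gas phase, 6.1 kcal/mol, is smaller than that of partner A, 10.1 kcal/mol. Opposite these costs stands an electronic interaction energy of -16.4 kcal/mol between the two distorted partners at the transition state at B3LYP-D3(BJ)/def2-SVP in the gas phase.

How high is the step? The climb comes out as a barrier of 19.8 kcal/mol at ωB97M-V/def2-TZVP//B3LYP-D3(BJ)/def2-SVP in the gas phase, in free energy (harmonic, 1 M), above the separated molecules. And where does it end? The calculation closes the step with a -30.9 kcal/mol reaction energy at ωB97M-V/def2-TZVP//B3LYP-D3(BJ)/def2-SVP in the gas phase, in free energy (harmonic, 1 M), between the separate, relaxed molecules of the two sides.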